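In `Cc1ccc([C:1]#[C:7]C)cc1`, C1 carries the benzene ring, which has a methyl group at its opposite end, and C7 carries a methyl group of its own. In `[N-:5]=[N+:6]=[O:9]`, O9 and N5 are the two ends of a three-atom chain with N6 at its centre; N5 has the formal negative charge and N6 the formal positive one. The step as drawn is `[N-:5]=[N+:6]=[O:9].Cc1ccc([C:1]#[C:7]C)cc1>>Cc1ccc(-[c:1]2[o:9][n:6][n:5][c:7]2C)cc1`.

The step drawn here, read from left to right, is a 1,3-dipolar cycloaddition of nitrous oxide to an alkyne.

O9-C1 and N5-C7 form, and the ring that closes holds C1, O9, N6, N5 and C7.

The forecaster reasoned that nitrous oxide would be a reluctant partner, with a stable, low-lying pi system and a poor orbital match to the alkyne. Bending the linear chain should cost a lot of energy before any bonding is recovered. The forecaster judged the internal alkyne less electron-poor than an activated one. The forecaster concluded that these costs would show in the barrier. For the overall energy, two strong new sigma bonds should pay for the reaction. The forecaster expected that gain to be offset by the loss of the alkyne pi bond, the loss of the stable linear chain and the weak oxygen-nitrogen bond of the ring. The forecaster judged the new ring fragile and expected a moderately downhill reaction.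

Here the level is ωB97M-V/def2-TZVP//B3LYP-D3(BJ)/def2-SVP in the gas phase, energies are told in electronic energy and a barrier is measured from the separated molecules, save where something else is named.

The calculation finds a barrier of 29.9 kcal/mol in electronic energy above the separated molecules at ωB97M-V/def2-TZVP//B3LYP-D3(BJ)/def2-SVP in the gas phase for the saddle point. The blind forecast of 33.0 kcal/mol for the barrier in electronic energy above the separated molecules at ωB97M-V/def2-TZVP//B3LYP-D3(BJ)/def2-SVP in the gas phase was 3.1 kcal/mol too high.

Zero-point energy comes next, and the saddle point stands at a barrier of 30.6 kcal/mol in electronic energy with zero-point energy above the separated molecules at ωB97M-V/def2-TZVP//B3LYP-D3(BJ)/def2-SVP in the gas phase. At B3LYP-D3(BJ)/def2-SVP in the gas phase, electronic energy with zero-point energy in place of electronic energy moves the barrier, counted from the separated molecules, by 0.7 kcal/mol: the two values count as about the same.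

The enthalpy of activation is the heat content of the saddle point minus that of the separated reactants, each with its vibrational, rotational and translational energy included.

The climb in these terms is a barrier of 29.8 kcal/mol in enthalpy above the separated molecules at ωB97M-V/def2-TZVP//B3LYP-D3(BJ)/def2-SVP in the gas phase. At B3LYP-D3(BJ)/def2-SVP in the gas phase, enthalpy in place of electronic energy moves the barrier, counted from the separated molecules, by 0.1 kcal/mol: the two values count as about the same.

Free energy alters the picture, with a barrier of 43.1 kcal/mol in free energy (harmonic, 1 atm) above the separated molecules at ωB97M-V/def2-TZVP//B3LYP-D3(BJ)/def2-SVP in the gas phase. At B3LYP-D3(BJ)/def2-SVP in the gas phase, free energy (harmonic, 1 atm) in place of electronic energy raises the barrier, counted from the separated molecules, by 13.2 kcal/mol.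

The treatment of low modes enters with a barrier of 42.4 kcal/mol in free energy (low modes after Grimme, 1 atm) above the separated molecules at ωB97M-V/def2-TZVP//B3LYP-D3(BJ)/def2-SVP in the gas phase. The standard state enters with a barrier of 41.3 kcal/mol in free energy (harmonic, 1 M) above the separated molecules at ωB97M-V/def2-TZVP//B3LYP-D3(BJ)/def2-SVP in the gas phase. Both changes at once give a barrier of 40.6 kcal/mol in free energy (low modes after Grimme, 1 M) above the separated molecules at ωB97M-V/def2-TZVP//B3LYP-D3(BJ)/def2-SVP in the gas phase.

Now the level of theory. Keeping the structures of the saddle point and of the minima on both sides as B3LYP-D3(BJ)/def2-SVP gave them, the barrier in electronic energy above the separated molecules in the gas phase is 24.4 kcal/mol at B3LYP-D3(BJ)/def2-SVP, 27.4 kcal/mol at B3LYP/6-31G(d), 28.5 kcal/mol at M06-2X/6-31G(d), 27.5 kcal/mol at PBE0-D3(BJ)/def2-TZVP and 29.9 kcal/mol at ωB97M-V/def2-TZVP.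

Taken one at a time, from B3LYP-D3(BJ)/def2-SVP to B3LYP/6-31G(d)//B3LYP-D3(BJ)/def2-SVP the barrier, counted from the separated molecules, rises by 3.0 kcal/mol; both barriers are in electronic energy in the gas phase. Then, from B3LYP-D3(BJ)/def2-SVP to M06-2X/6-31G(d)//B3LYP-D3(BJ)/def2-SVP the barrier, counted from the separated molecules, rises by 4.1 kcal/mol; both barriers are in electronic energy in the gas phase. And from B3LYP-D3(BJ)/def2-SVP to PBE0-D3(BJ)/def2-TZVP//B3LYP-D3(BJ)/def2-SVP the barrier, counted from the separated molecules, rises by 3.1 kcal/mol; both barriers are in electronic energy in the gas phase.

The step leads on to a reaction energy that comes to -42.4 kcal/mol in electronic energy between the minima at the two ends of the path at ωB97M-V/def2-TZVP//B3LYP-D3(BJ)/def2-SVP in the gas phase. The geometry's own level has a reaction energy that comes to -40.2 kcal/mol in electronic energy between the minima at the two ends of the path at B3LYP-D3(BJ)/def2-SVP in the gas phase. The other count gives a reaction energy that comes to -45.1 kcal/mol in electronic energy between the separate, relaxed molecules of the two sides at ωB97M-V/def2-TZVP//B3LYP-D3(BJ)/def2-SVP in the gas phase. The blind forecast of -25.0 kcal/mol for the reaction energy in electronic energy between the separate, relaxed molecules of the two sides at ωB97M-V/def2-TZVP//B3LYP-D3(BJ)/def2-SVP in the gas phase was 20.1 kcal/mol too high.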